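The step `C[C:8]1(/[C:4](=[CH:2]/N)[NH2:9])CC1N>>C[C:8]1([CH:2](N)[C-:4]=[NH2+:9])CC1N` has one bond to make and one bond to break. C8-C2 forms. C8-C4 breaks. By its class are meant the steps of two public data sets, computed anew, that share its pattern of bonds formed, broken and changed in order between the same elements. The reactant is a cyclopropane. C8 is one of its three ring carbons; it bears a methyl group and a side chain attached through C4. The other two ring carbons are a methylene carbon and a carbon with an amino group of its own. Neither of these two is a reacting atom, and the ring bonds are drawn unchanged on both sides of the arrow. The side chain consists of two carbons, C4 and C2, joined by a double bond. C4 carries N9, an amino nitrogen with two hydrogens, and it has no hydrogen of its own. C2 carries one hydrogen and a second amino group, whose nitrogen has no label. Each carbon of the double bond thus bears one nitrogen. In the step, C8 passes from C4 to the neighbouring C2. C4-C2 drops to a single bond, and C4-N9 rises to a double bond. At the saddle point three of the four labelled atoms form a ring, and a bond that changes lies outside it. In the product, C2 is a saturated carbon that bears its hydrogen, its amino group, C8 and C4. C4 is bonded to C2 and N9 alone and carries a formal negative charge. N9 keeps its two hydrogens and carries a formal positive charge, and the molecule as a whole is neutral. C8 keeps its methyl group and both ring bonds, with C2 now in the place of C4. On geometries from B3LYP-D3(BJ)/def2-SVP throughout: electronic energies in the gas phase, with barriers from the minimum at the reactant end of the path. Between B3LYP/def2-SVP and B3LYP-D3(BJ)/def2-SVP this step's barrier moves by -0.6 kcal/mol: from 67.5 kcal/mol to 66.9 kcal/mol. Among the 116 steps of its class computed alike the median move is -0.1 kcal/mol; between -0.6 kcal/mol and +0.3 kcal/mol lie eight of ten: this step lies at the lower edge of that span. A small median move, -0.1 kcal/mol: what counts on a next step of this class computed alike is the allowance, 0.5 kcal/mol around the barrier at B3LYP/def2-SVP with the median added: it held in eight of ten or more of these steps. On this step itself 67.5 kcal/mol with the median added gives 67.4 kcal/mol, 0.5 kcal/mol from the 66.9 kcal/mol at B3LYP-D3(BJ)/def2-SVP: within that allowance; taken as it is, the barrier at B3LYP/def2-SVP misses that at B3LYP-D3(BJ)/def2-SVP by 0.6 kcal/mol; this step is one of the 116 steps counted.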